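Which bonds change in the step `C[C:6](=O)[N:7](C)/[CH:3]=[N:1]/c1ccccc1F>>C[C:6](=O)[N:1](c1ccccc1F)/[CH:3]=[N:7]/C`, and what barrier does the calculation give for it? C6-N1 has to form and C6-N7 has to break. The step drawn here, read from left to right, is a 1,3-shift of an acyl group between the two nitrogens of an amidine. C6 is the carbonyl carbon of an acetyl group, double-bonded to its oxygen and bearing a methyl group. In the reactant, C6 is bonded to N7, which also bears a methyl group and is joined by a single bond to C3. C3 bears one hydrogen and is double-bonded to N1. N1 carries a phenyl ring with a fluorine on the ring carbon adjacent to the one attached to N1. In the product, the new C6-N1 bond places the acetyl group on N1, which now bears C6, C3 and the fluorophenyl ring. N7-C3 rises to a double bond and C3-N1 drops to a single bond, and N7 now bears its methyl group and C3. Electronic energies in the gas phase, barriers from the reactant at its lowest located minimum; both levels on geometries from B3LYP-D3(BJ)/def2-SVP. Between M06-2X/def2-TZVP and ωB97M-V/def2-TZVP this step's barrier moves by -1.8 kcal/mol: from 41.1 kcal/mol to 39.3 kcal/mol. The median move among 86 steps of its class computed alike is -1.8 kcal/mol; the middle eight tenths reach from -2.2 kcal/mol to -1.4 kcal/mol: this step lies inside that span. The barrier at ωB97M-V/def2-TZVP of a next step computed alike is estimated by its barrier at M06-2X/def2-TZVP with the class's median added, give or take 0.4 kcal/mol: for eight of ten or more of the counted steps the allowance was enough. On this step itself the barrier at M06-2X/def2-TZVP lies 1.8 kcal/mol from the one at ωB97M-V/def2-TZVP; the median added brings it to 39.3 kcal/mol, 0.0 kcal/mol away: within the allowance. The 86 steps counted include this step.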